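In the reaction as drawn, `C[Si:9](C)(C)[C:3](C1CC1)=[O:7]>>C[Si:9](C)(C)[O:7][C:3]C1CC1`, the silicon atom Si9 carries three methyl groups and is bonded directly to the carbonyl carbon C3. The other carbon group on C3 is a cyclopropyl group, attached through one of its ring carbons. C3 has no hydrogen atom, and its three neighbours are Si9, O7 and that ring carbon. O7 is the carbonyl oxygen, double-bonded to C3 and bearing nothing else. The reactant is a carbonyl compound in which a trimethylsilyl group takes the place of one of the two carbon groups of a ketone. Si9 and O7 are unbonded in this molecule and stand one atom apart, with C3 between them. In the reaction the trimethylsilyl group moves from carbon to oxygen: Si9-C3 breaks, Si9-O7 forms, and C3-O7 drops to a single bond. The product is a carbene: C3 now bears only O7 and the cyclopropyl group, and O7 bears Si9.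

As drawn, this reaction is a 1,2-shift of silicon from carbon to oxygen in an acylsilane; a card (a summary in numbers, counted over reactions of one class) of that class is counted over 48 such reactions that we have computed ourselves; without exception they start from an acylsilane with three hydrogens or three methyl groups on silicon, or an acetylsilane with two hydrogens and a carbon group on silicon. At ωB97M-V/def2-TZVP//B3LYP-D3(BJ)/def2-SVP in the gas phase, all energies are electronic; a barrier counts from the minimum at the reactant end of the path. 29.3 kcal/mol is the card's median barrier, and 27.7 kcal/mol to 30.5 kcal/mol holds eight of ten of its barriers. Estimating each member by the median of all the others gives a mean absolute error of 0.9 kcal/mol, and 85% of the members come out within two kcal/mol. Left out in its turn, this reaction is given 29.3 kcal/mol. This reaction's barrier from the calculation itself is 26.7 kcal/mol. Among the card's barriers this one lies under the lower end of the span that holds eight of ten. The estimate stands 2.6 kcal/mol too high, which is larger than the 0.9 kcal/mol that the card errs by on the mean. At the saddle point, for Si9-O7 the card's middle eight tenths run from 1.81 Å to 1.89 Å, the card's estimate is 1.84 Å, the calculated length 1.88 Å; for Si9-C3 the card's middle eight tenths run from 2.04 Å to 2.09 Å, the card's estimate is 2.06 Å, the calculated length 2.03 Å.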